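`C1C[N+:7]([O-:3])=[CH:1]C1.CCOC(=O)C[C:8]#[CH:6]`

I start with what stays put. Both reactions use the same cyclic nitrone, a ring of five atoms, `C1C[N+:7]([O-:3])=[CH:1]C1`. Its reacting ends are O3 and C1, with N7 between them. Both partners are terminal alkynes carrying an ester group on a side chain. C6 is the terminal alkyne carbon. C8 is the inner one, and it bears the chain. In both, C1-C6 forms and O3-C8 forms. C1-N7 drops to a single bond, and C6-C8 ends as a double bond. I write out one case: `C1C[N+:7]([O-:3])=[CH:1]C1.CCOC(=O)C[C:8]#[CH:6]>>CCOC(=O)C[C:8]1=[CH:6][C@@H:1]2CCC[N:7]2[O:3]1`. C1, C6, C8, O3 and N7 now make a new ring of five atoms.

Now the change. The ethoxycarbonyl member has the alkyne `CCOC(=O)C[C:8]#[CH:6]`. The (methoxycarbonyl)methyl member has the alkyne `COC(=O)CC[C:8]#[CH:6]`. The varied group sits on neither reacting carbon. It hangs on the methylene bonded to C8, one atom out from a carbon that gains a bond. That leaves me with open questions. What happens to the barrier? Does anything shift at O3-C8, close to the group? Does anything shift at C1-C6, at the other end of the alkyne?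

I need a common footing for energies. The setting, unless another is named: electronic energy, ωB97M-V/def2-TZVP//B3LYP-D3(BJ)/def2-SVP, the gas phase, with a barrier measured from the separated molecules. In the calculation, from the (methoxycarbonyl)methyl member to the ethoxycarbonyl member the barrier in electronic energy above the separated molecules at ωB97M-V/def2-TZVP//B3LYP-D3(BJ)/def2-SVP in the gas phase goes down by 1.5 kcal/mol, from 10.4 kcal/mol to 8.9 kcal/mol.

I go to the two transition states and take the bonds one at a time. The group's methylene is bonded to C8. My bond to inspect is O3-C8. O3-C8 at the transition state of the (methoxycarbonyl)methyl member, 2.16 Å, is longer than that bond at the transition state of the ethoxycarbonyl member, 2.11 Å. Then I turn to C1-C6. The (methoxycarbonyl)methyl member shows a C1-C6 distance of 2.13 Å at the transition state of the (methoxycarbonyl)methyl member. The ethoxycarbonyl member shows a C1-C6 distance of 2.16 Å at the transition state of the ethoxycarbonyl member.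

Next I need the charges on the four carbon and oxygen atoms that take new bonds. Charges are IAO charges and bond orders are Wiberg bond orders in the IAO basis, at B3LYP-D3(BJ)/def2-SVP. The two members are about the same in the charge on C1, the charge on O3, the charge on C6 and the charge on C8, all at the transition state.

Where do these saddle points stand on the path? The transition state is early in both members.

Where does each step end, once the new ring is closed? The reaction energy in electronic energy between the separate, relaxed molecules of the two sides at ωB97M-V/def2-TZVP//B3LYP-D3(BJ)/def2-SVP in the gas phase for the ethoxycarbonyl member, -53.7 kcal/mol, is lower than that for the (methoxycarbonyl)methyl member, -52.6 kcal/mol.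

I take one closing look at the barriers from the geometry stage. The barrier in electronic energy above the separated molecules at B3LYP-D3(BJ)/def2-SVP in the gas phase for the (methoxycarbonyl)methyl member, 3.9 kcal/mol, and that for the ethoxycarbonyl member, 3.9 kcal/mol, are about the same.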